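Let us start with the groups on the reacting atoms in `C/[CH:4]=[CH:3]/[CH:8]=[CH:5]/Cl.CCOC[CH:7]=[O:1]>>CCOC[C@@H:7]1[C@H:4](C)[CH:3]=[CH:8][C@H:5](Cl)[O:1]1`. C4 carries a methyl group and C5 carries a chlorine atom, and these two carbons are the ends of the diene chain C4, C3, C8, C5. In the other molecule, C7 is the aldehyde carbon, doubly bonded to O1, and beside C7 stands a methylene group that bears an ethoxy group.

The new bonds C4-C7 and C5-O1 form, so a six-membered ring closes in the product, with O1 as its one oxygen atom. C3-C8 rises to a double bond. C4-C3, C8-C5 and C7-O1 each drop to a single bond. The step drawn here, read from left to right, is a hetero-Diels-Alder reaction of a diene with a heterodienophile.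

The transition state is endo, and at that saddle point the reacting atoms form a ring of six atoms. We have the saddle point and the minima on both sides optimised at B3LYP-D3(BJ)/def2-SVP, and every other level here is a single point on those geometries. So what can we ask? How high is the barrier, what is the energy of the whole step, and how far do these numbers differ from level to level?

Unless something else is named, barriers are counted from the separated molecules and given in electronic energy, in the gas phase, at B3LYP-D3(BJ)/def2-SVP. For the climb, the calculation gives a 19.8 kcal/mol barrier in electronic energy above the separated molecules at B3LYP-D3(BJ)/def2-SVP in the gas phase. For the whole step we have a reaction energy of -30.7 kcal/mol in electronic energy between the separate, relaxed molecules of the two sides at B3LYP-D3(BJ)/def2-SVP in the gas phase.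

Next we take the level that differs from this one in its basis set alone. This single point gives a 19.4 kcal/mol barrier in electronic energy above the separated molecules at B3LYP-D3(BJ)/6-31G(d)//B3LYP-D3(BJ)/def2-SVP in the gas phase. Beside it stands a reaction energy of -29.3 kcal/mol in electronic energy between the separate, relaxed molecules of the two sides at B3LYP-D3(BJ)/6-31G(d)//B3LYP-D3(BJ)/def2-SVP in the gas phase. Set against B3LYP-D3(BJ)/def2-SVP, B3LYP-D3(BJ)/6-31G(d)//B3LYP-D3(BJ)/def2-SVP moves the barrier, counted from the separated molecules, by 0.4 kcal/mol: the two values count as about the same; both barriers are in electronic energy in the gas phase.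

Then we change the functional and keep that basis set. Now we read a 22.2 kcal/mol barrier in electronic energy above the separated molecules at M06-2X/6-31G(d)//B3LYP-D3(BJ)/def2-SVP in the gas phase. For the whole step there is a reaction energy of -35.5 kcal/mol in electronic energy between the separate, relaxed molecules of the two sides at M06-2X/6-31G(d)//B3LYP-D3(BJ)/def2-SVP in the gas phase. Set against B3LYP-D3(BJ)/def2-SVP, M06-2X/6-31G(d)//B3LYP-D3(BJ)/def2-SVP raises the barrier, counted from the separated molecules, by 2.4 kcal/mol; both barriers are in electronic energy in the gas phase.

We stay with that functional and change the basis set. This single point brings a 26.1 kcal/mol barrier in electronic energy above the separated molecules at M06-2X/def2-TZVP//B3LYP-D3(BJ)/def2-SVP in the gas phase. The step as a whole comes with a reaction energy of -28.5 kcal/mol in electronic energy between the separate, relaxed molecules of the two sides at M06-2X/def2-TZVP//B3LYP-D3(BJ)/def2-SVP in the gas phase. Set against B3LYP-D3(BJ)/def2-SVP, M06-2X/def2-TZVP//B3LYP-D3(BJ)/def2-SVP raises the barrier, counted from the separated molecules, by 6.3 kcal/mol; both barriers are in electronic energy in the gas phase.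

A third functional remains, on the basis set we have just used. Here we find a 21.5 kcal/mol barrier in electronic energy above the separated molecules at PBE0-D3(BJ)/def2-TZVP//B3LYP-D3(BJ)/def2-SVP in the gas phase. Its value for the whole step is a reaction energy of -29.1 kcal/mol in electronic energy between the separate, relaxed molecules of the two sides at PBE0-D3(BJ)/def2-TZVP//B3LYP-D3(BJ)/def2-SVP in the gas phase. Set against B3LYP-D3(BJ)/def2-SVP, PBE0-D3(BJ)/def2-TZVP//B3LYP-D3(BJ)/def2-SVP raises the barrier, counted from the separated molecules, by 1.7 kcal/mol; both barriers are in electronic energy in the gas phase.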